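`[CH2:2]=[CH2:9].COc1ccc([C:4](=[O:8])[O:10][OH:3])cc1>>[CH2:2]1[CH2:9][O:3]1.COc1ccc([C:4]([OH:8])=[O:10])cc1`

`NC(=O)[CH:9]=[CH2:2].COc1ccc([C:4](=[O:8])[O:10][OH:3])cc1>>NC(=O)[C@H:9]1[CH2:2][O:3]1.COc1ccc([C:4]([OH:8])=[O:10])cc1`

Read from left to right, both reactions drawn here are of one class: each is an epoxidation of an alkene by a peracid (the Prilezhaev reaction).

One group separates the two drawings: C9 carries a hydrogen in the hydrogen member and a carbamoyl group in the carbamoyl member. Everything else in the two drawings is the same. The alkene of the hydrogen member is ethylene, and that of the carbamoyl member is acrylamide, a primary amide whose carbonyl carbon is bonded to C9. In both alkenes C2 is a methylene end, double-bonded to C9. The oxidant in both members is one peracid, a benzene ring with a methoxy group para to the ring carbon that bears C4. C4 carries the carbonyl oxygen O8 and also O10; O10 is bonded to O3, and O3 carries H3. In both members three bonds form: C2-O3 and C9-O3, which close a three-membered ring of C2, C9 and O3, and H3-O8. Two bonds break, O3-O10 and O3-H3. C2-C9 drops to a single bond, C4-O8 drops to a single bond, and O10-C4 rises to a double bond. The carbamoyl group stands directly on a reacting atom: C9 is one of the two alkene carbons that bond to O3. The group's own bonds stay as drawn. The hydrogen member gives ethylene oxide, the carbamoyl member the epoxide with the carbamoyl group on C9. Each also gives para-methoxybenzoic acid, in which O8 holds the former H3 and O10 is the carbonyl oxygen.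

Both levels use one set of geometries, optimised at B3LYP-D3(BJ)/def2-SVP; the numbers compared are electronic energies in the gas phase; either member's barrier starts from the separated molecules; no lower barrier is named where the two lie within 1.0 kcal/mol.

At B3LYP-D3(BJ)/def2-SVP the calculation gives 16.0 kcal/mol for the hydrogen member and 13.9 kcal/mol for the carbamoyl member; the carbamoyl member's is the lower by 2.1 kcal/mol.

The hydrogen member comes to a barrier of 16.7 kcal/mol at B3LYP-D3(BJ)/def2-TZVP, the carbamoyl member to one of 15.7 kcal/mol; the gap, 1.0 kcal/mol, is too close to call.

The hydrogen member's barrier moves by +0.7 kcal/mol from B3LYP-D3(BJ)/def2-SVP to B3LYP-D3(BJ)/def2-TZVP, the carbamoyl member's by +1.8 kcal/mol; with its sign, as the carbamoyl member's barrier less the hydrogen member's, the gap reads -2.1 kcal/mol and then -1.0 kcal/mol: a move of 1.1 kcal/mol.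

Taking the counted pairs of the class together, 551 pairs of 404 reactions, a single barrier moves by a median of 1.8 kcal/mol, the gap of a pair by a median of 0.5 kcal/mol, signs left aside; eight of ten gaps stay within 1.0 kcal/mol; the order that is called at B3LYP-D3(BJ)/def2-SVP, in 390 pairs, stands at B3LYP-D3(BJ)/def2-TZVP in 355, is turned round in none and is too close to call in 35; this pair is one of those counted.

Should a further pair of this class come up, the gap at B3LYP-D3(BJ)/def2-TZVP is usually found within 1.0 kcal/mol of the gap at B3LYP-D3(BJ)/def2-SVP; a barrier by itself moves by 1.8 kcal/mol in the median, at least twice as far as a gap (0.5 kcal/mol); these numbers leave aside how near either level comes to the truth.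

For this pair the gap's move is 1.1 kcal/mol: beyond the 1.0 kcal/mol that covers eight cases of ten; and the order that is called at B3LYP-D3(BJ)/def2-SVP cannot be called at B3LYP-D3(BJ)/def2-TZVP.

How often such an estimate holds was counted on some computed cases of the class; for further cases it may hold less often.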